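`C[C:2]#[N+:3][S-:8].CO[C:6]1=[CH:7]CCC1=O`

C2-C6 and S8-C7 are the new bonds to make in `C[C:2]#[N+:3][S-:8].CO[C:6]1=[CH:7]CCC1=O>>CO[C@@:6]12C(=O)CC[C@@H:7]1[S:8][N:3]=[C:2]2C`, and C2-N3 and C6-C7 are the multiple bonds that each lose one bond order, with no bond breaking outright. As drawn, from left to right, this step is a 1,3-dipolar cycloaddition of a nitrile sulfide to an alkene.

What are the two molecules? The nitrile sulfide `C[C:2]#[N+:3][S-:8]` has a methyl group on C2, a triple bond from C2 to N3, and S8 bonded to N3. You can read a formal positive charge on N3 and a formal negative charge on S8. The alkene `CO[C:6]1=[CH:7]CCC1=O` is a cyclic ketone with a five-membered carbon ring, and its one carbon-carbon double bond is C6-C7. What sits at those two atoms? C6 carries a methoxy group and is bonded directly to the ketone carbon. C7 carries one hydrogen and is bonded to a methylene group of the ring.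

Which end meets which? The drawing tells you: C2 goes to C6, the carbon with the methoxy group, and S8 goes to C7, the carbon with the hydrogen. C2-C6 forms and S8-C7 forms. C6-C7 drops to a single bond, and C2-N3 drops from a triple to a double bond.

What is new in the product `CO[C@@:6]12C(=O)CC[C@@H:7]1[S:8][N:3]=[C:2]2C`? You find a second five-membered ring. It runs through C2, N3, S8, C7 and C6, and it shares C6-C7 with the carbon ring. C6 now bears the methoxy group, the ketone carbon, C7 and C2, while C7 bears its hydrogen, a methylene group, C6 and S8. N3 and S8 are drawn with no formal charge.

Both barriers count from the separated molecules, at B3LYP-D3(BJ)/def2-SVP in the gas phase, with geometries and harmonic frequencies of that level; in this class two molecules meet at the saddle point. The energy that vibrations keep at absolute zero, the zero-point energy, differs between starting point and saddle point: that difference is added. The barrier goes from 3.9 kcal/mol in electronic energy to 4.9 kcal/mol with zero-point energy: by +1.0 kcal/mol. 491 reactions counted for the class: a median correction of +1.0 kcal/mol, four in five between +0.7 kcal/mol and +1.3 kcal/mol. Among these reactions a correction of +1.0 kcal/mol brought the electronic barrier to the one with zero-point energy, within a margin of 0.3 kcal/mol, in at least four cases in five. For this reaction the sum is 4.9 kcal/mol, the computed barrier 4.9 kcal/mol: a gap of 0.0 kcal/mol, inside the margin.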